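In `C/[C:4]([C:3](N)=[CH2:2])=[C:5](\C)N>>C[C:4]1=[C:3](N)[CH2:2][C:5]1(C)N`, the reacting carbons C2, C3, C4 and C5 lie along an open chain: C2 is a terminal methylene carbon, C3 bears an amino group, C4 bears a methyl group, and C5 bears a methyl group and an amino group. This step is classed by the bonds that change in it: a carbon-carbon bond forms, a carbon-carbon single bond becomes a double bond and two carbon-carbon double bonds become single bonds; the other members are steps that start from one molecule, taken from a public data set and computed anew, that share this pattern. Membership goes by the changing bonds and by which of them share an atom, not by what else the molecule bears; the largest member has 10 non-hydrogen atoms. The reactant is an open-chain diene with an amino group at an inner carbon of the chain and a second amino group at one of its ends. Double bonds join C2 to C3 and C4 to C5, and a single bond joins C3 to C4. The two ends of the diene, C2 with its two hydrogens and C5 with none, become bonded to each other: C5-C2 forms. C4-C5 drops to a single bond, C3-C2 drops to a single bond, and C4-C3 rises to a double bond. At the saddle point the reacting atoms form a ring of four atoms. The product is a cyclobutene whose new carbon-carbon bond joins a ring methylene, C2, to C5, now a saturated ring carbon bearing its methyl and amino groups; the ring double bond now carries the amino group at C3 and the methyl group at C4. Measured from the minimum at the reactant end of the path, the two barriers share one level, B3LYP-D3(BJ)/def2-SVP in the gas phase, which also gave geometries and harmonic frequencies; in this class one molecule passes through the saddle point. Vibrations keep half a quantum each even at absolute zero: the zero-point energy; its change on the way to the saddle point goes into the barrier. This step's barrier is 47.5 kcal/mol in electronic energy and 45.9 kcal/mol with zero-point energy: a correction of -1.6 kcal/mol. In the 344 steps counted for this class the median correction is -1.3 kcal/mol, four in five from -1.8 kcal/mol to -0.8 kcal/mol; this step's correction lies inside that range. With only the electronic barrier of a further step in hand: take off 1.3 kcal/mol, keep 0.5 kcal/mol as margin; at least four of five counted steps lay inside. On this step the rule predicts 46.2 kcal/mol, the calculation finds 45.9 kcal/mol, 0.3 kcal/mol away, inside the margin.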